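Start with what is drawn: `CC[C:3]#[N+:6][N-:4]C.CN(C)[C:9]#[N:2]>>CC[c:3]1[n:6][n:4](C)[c:9](N(C)C)[n:2]1`. On the left-hand molecule, C3 carries an ethyl group and is triply bonded to N6. N6 is joined to N4, which carries a methyl group, and the formal charges are plus on N6 and minus on N4. On the other molecule, C9 carries a dimethylamino group and is triply bonded to N2. Which atoms must meet? Two new bonds form, C3-N2 and N4-C9. The product is a five-membered ring, with the ethyl group on one ring carbon and the dimethylamino group on the other. As drawn, from left to right, this step is a 1,3-dipolar cycloaddition of a nitrile imine to a nitrile.

How high is the barrier of this step? Is there one number for it, or are there several? And from which point do you count?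

You need a convention before any energy: unless something else is named, an energy here is an electronic energy at ωB97M-V/def2-TZVP on geometries from B3LYP-D3(BJ)/def2-SVP in the gas phase, and a barrier is counted from the separated molecules. On that footing the step has a barrier in electronic energy above the separated molecules at ωB97M-V/def2-TZVP//B3LYP-D3(BJ)/def2-SVP in the gas phase that comes to 4.8 kcal/mol.

Now walk along the kinds of energy. What do you get with zero-point energy included? The calculation arrives at a barrier in electronic energy with zero-point energy above the separated molecules at ωB97M-V/def2-TZVP//B3LYP-D3(BJ)/def2-SVP in the gas phase that comes to 5.8 kcal/mol. Next on the ladder stands a barrier in enthalpy above the separated molecules at ωB97M-V/def2-TZVP//B3LYP-D3(BJ)/def2-SVP in the gas phase that comes to 5.1 kcal/mol.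

Then comes free energy. The free energy of activation is the free energy of the saddle point minus that of the starting state, and it is the quantity that enters a rate constant. For this saddle point you have a barrier in free energy (harmonic, 1 atm) above the separated molecules at ωB97M-V/def2-TZVP//B3LYP-D3(BJ)/def2-SVP in the gas phase that comes to 19.0 kcal/mol. Treat the low modes by Grimme's scheme and the step shows a barrier in free energy (low modes after Grimme, 1 atm) above the separated molecules at ωB97M-V/def2-TZVP//B3LYP-D3(BJ)/def2-SVP in the gas phase that comes to 19.3 kcal/mol. What about the standard state? The harmonic treatment now gives a barrier in free energy (harmonic, 1 M) above the separated molecules at ωB97M-V/def2-TZVP//B3LYP-D3(BJ)/def2-SVP in the gas phase that comes to 17.1 kcal/mol. With the low modes after Grimme, you read a barrier in free energy (low modes after Grimme, 1 M) above the separated molecules at ωB97M-V/def2-TZVP//B3LYP-D3(BJ)/def2-SVP in the gas phase that comes to 17.5 kcal/mol.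

Up to now, every count began at the separated molecules. Where else can you begin? The path has a minimum at its reactant end, the complex of the two partners. From there the step has a barrier in electronic energy above the complex of the two partners at ωB97M-V/def2-TZVP//B3LYP-D3(BJ)/def2-SVP in the gas phase that comes to 14.2 kcal/mol. The same saddle point also shows a barrier in free energy (harmonic, 1 atm) above the complex of the two partners at ωB97M-V/def2-TZVP//B3LYP-D3(BJ)/def2-SVP in the gas phase that comes to 16.6 kcal/mol.

How far apart do the two zeros lie? Counted from the complex of the two partners the barrier in electronic energy at B3LYP-D3(BJ)/def2-SVP in the gas phase is 11.7 kcal/mol higher than counted from the separated molecules. The depth of the complex is no sharp number here: in a double-zeta basis close partners borrow each other's basis functions, and that lowers both the complex and the transition state by a few kcal/mol against the separated molecules.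

Now turn to where the step leads, the ring on the right of the drawing. The step has a reaction energy in electronic energy between the minima at the two ends of the path at B3LYP-D3(BJ)/def2-SVP in the gas phase that comes to -75.4 kcal/mol. It also has a reaction energy in electronic energy between the minima at the two ends of the path at ωB97M-V/def2-TZVP//B3LYP-D3(BJ)/def2-SVP in the gas phase that comes to -81.7 kcal/mol.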